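`COC[CH2:1][OH:6].COC[C:2](C)=[O:3]`

C1 of `COC[CH2:1][OH:6]` carries the hydroxyl group O6-H6, the hydrogen H1, a second hydrogen and a methoxymethyl group. C2 of `COC[C:2](C)=[O:3]` is a carbonyl carbon with the oxygen O3, a methyl group and a methoxymethyl group. The step as drawn is `COC[CH2:1][OH:6].COC[C:2](C)=[O:3]>>COC[CH:1]=[O:6].COC[C@@H:2](C)[OH:3]`. As drawn, from left to right, this step is an uncatalysed transfer of two hydrogens from an alcohol to a carbonyl group.

H1 passes from C1 to C2 and H6 passes from O6 to O3. H1-C1 and O6-H6 break, while H1-C2 and H6-O3 form. In the drawing C1-O6 rises to a double bond and C2-O3 drops to a single bond.

The forecaster reasoned that H1 would have to cross between two weakly activated carbons with no metal to polarise the carbonyl; it concluded that the barrier would be high. The proton transfer between the two oxygens was thought to be the easy part. A shift of H6 toward O3 should make O6 alkoxide-like and push H1 off C1, and it should make C2 more electrophilic. The forecaster concluded that H6-O3 would change before H1-C2, in a path of two stages through one saddle point. Primary alcohol plus ketone going to aldehyde plus secondary alcohol should be close to thermoneutral, so the transition state should lean toward neither end. The forecaster expected it to be central.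

Two conventions apply from here on. What follows is electronic energy at B3LYP-D3(BJ)/def2-SVP in the gas phase, with each barrier counted from the complex of the two partners, wherever nothing else is named. Charges are IAO charges and bond orders are Wiberg bond orders in the IAO basis.

Where does the transition state lie? The transition state lies at 43% of the stretch of the path in which the bonds change. The atoms to look at there are H1 and H6. 43% of the way along the stretch of the path in which the bonds change, the electronic energy at B3LYP-D3(BJ)/def2-SVP in the gas phase lies 30.5 kcal/mol above the complex of the two partners; H1-C2 measures 1.34 Å (bond order 0.43), H6-O3 measures 1.17 Å (0.47), H1-C1 measures 1.31 Å (0.48), O6-H6 measures 1.23 Å (0.41). The blind forecast that the transition state would be central holds: judged by how far the bond changes have come at the transition state, 50% on average (under 40% early, over 60% late), the transition state is central; the per cent of the stretch says where it lies on the way, which is another measure.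

How high is the barrier? The calculation finds a 35.7 kcal/mol barrier at ωB97M-V/def2-TZVP//B3LYP-D3(BJ)/def2-SVP in the gas phase, in electronic energy, above the complex of the two partners. Along the path itself the figure is a 30.5 kcal/mol barrier at B3LYP-D3(BJ)/def2-SVP in the gas phase, in electronic energy, above the complex of the two partners. The blind forecast of 38.0 kcal/mol for the barrier in electronic energy above the complex of the two partners at B3LYP-D3(BJ)/def2-SVP in the gas phase turned out 7.5 kcal/mol too high.

Do the bonds change together or one after the other? The blind forecast that H6-O3 would change before H1-C2 along the path does not hold: along the path H6-O3 and H1-C2 change together. Along the path O6-H6 and H1-C1 change together. As for the shape of the path, the blind forecast that the path would run in two stages does not hold: the path has a single stage.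

The bonds to watch next are H1-C1 and O6-H6. 76% of the way along the stretch of the path in which the bonds change, the electronic energy at B3LYP-D3(BJ)/def2-SVP in the gas phase lies 17.5 kcal/mol above the complex of the two partners; H1-C2 measures 1.11 Å (bond order 0.81), H6-O3 measures 0.98 Å (0.77), H1-C1 measures 1.70 Å (0.10), O6-H6 measures 1.66 Å (0.10). From the point at 76% of that stretch the energy has 9.6 kcal/mol yet to fall to the minimum at the product end of the path. The calculation gives a reaction energy of 7.9 kcal/mol at B3LYP-D3(BJ)/def2-SVP in the gas phase, in electronic energy, between the minima at the two ends of the path. At this level and between these minima, the step is more uphill than the forecaster's guess of close to thermoneutral.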